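`C[S:4]c1ccccc1F.C1CC1[C:3](=[O:5])[O:7][OH:6]`

Start with what hangs on the atoms that react. The sulfur, S4, carries a methyl group on one side and a benzene ring on the other. That ring has a fluorine on the carbon next door to the ring carbon bonded to S4. The second molecule has a cyclopropyl group, a ring of three carbons. That group is bonded to the carbonyl carbon C3, which has O5 as its double-bonded oxygen. From C3 a chain runs through O7 to O6, and O6 ends in H6. So the carbon next to O7 is C3, and the only groups on O6 are O7 and H6.

The step as drawn is `C[S:4]c1ccccc1F.C1CC1[C:3](=[O:5])[O:7][OH:6]>>C[S@@:4](c1ccccc1F)=[O:6].C1CC1[C:3]([OH:5])=[O:7]`.

As drawn, from left to right, this step is an oxidation of a sulfide or thiophene at sulfur by a peracid.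

Now go through the bonds one at a time, beginning at the sulfur. S4-O6 forms, and this is the new sulfur-oxygen bond of the product. O6-O7 breaks, so the link between the two peroxide oxygens is lost and O6 parts from the acid end of the molecule. O6 also gives up its hydrogen: O6-H6 breaks. H6 does not leave the pair of molecules, because H6-O5 forms and the hydrogen ends up on the old carbonyl oxygen. At the carbon, C3-O5 drops to a single bond and O7-C3 rises to a double bond. O5 and O7 therefore swap jobs: O5 is now the hydroxyl oxygen and O7 is the new carbonyl oxygen. That makes two bonds that form, two that break, and two others that change order.

The groups stay where they were. The methyl group and the fluorinated ring remain on S4, which now carries O6 as a third group. The fluorine stays on its ring carbon, and none of the bonds that change lies in that ring. The cyclopropyl group remains on C3, and its ring stays closed. One product is the sulfoxide and the other is the cyclopropane carboxylic acid.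

Energies are electronic, at B3LYP-D3(BJ)/def2-SVP in the gas phase, counted from the complex of the two partners; how far a bond has come means the share made of its change in Wiberg bond order between the path's two ends.

This step's barrier is 13.3 kcal/mol and its reaction energy -41.7 kcal/mol.

The saddle point has S4-O6 at 2.13 Å (bond order 0.46), H6-O5 at 1.68 Å (bond order 0.13), O6-H6 at 1.00 Å (bond order 0.73) and O6-O7 at 1.85 Å (bond order 0.49).

27%: so far, on the mean, the four forming and breaking bonds have come at the saddle point; over 74 steps of the class, computed alike, the median is 26%, and the middle eight tenths run from 22% to 32%: this step lies inside that span.

Up to a reaction energy of -41.7 kcal/mol, their median, these steps make up the more downhill half, with saddle points at a median of 24%; the other half at 28%: in this class the bonds have come less far at the saddle points of the more downhill steps; this step is of the more downhill half.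

Taken class by class, 116 classes computed alike: the classes' saddle points lie at a median of 27% in the third with the most downhill median reaction energies (-107.7 kcal/mol to -31.9 kcal/mol), 40% in the middle third, 51% in the third at the uphill end (-6.0 kcal/mol to +37.8 kcal/mol); this step's class, at -41.7 kcal/mol, belongs to the first third; for related steps textbooks know this direction, the more downhill the earlier the saddle point, as the Hammond postulate.

A next step of this step's class has 6 points to allow for around the class's median: eight of ten or more of its steps keep within that; less far the more downhill that next step is. A basis as small as def2-SVP describes oxidised sulfur poorly. B3LYP-D3(BJ)/def2-SVP puts this step's reaction energy too high: on the same geometries ωB97M-V/def2-TZVP gives -50.7 kcal/mol. At ωB97M-V/def2-TZVP the median reaction energy for this step's class would be about -52 kcal/mol in place of -41.7 kcal/mol.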